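Which bonds have to be made and broken, by their atom labels, in `COC(=O)[N-:8][N+:3](C)=[CH2:4].C/[CH:1]=[CH:6]/C>>COC(=O)[N:8]1[N:3](C)[CH2:4][C@@H:1](C)[C@@H:6]1C`?

As drawn, from left to right, this step is a 1,3-dipolar cycloaddition of an azomethine imine to an alkene.

Two bonds form: C4-C1 and N8-C6. None breaks as drawn. C4-N3 drops to a single bond, and C1-C6 drops to a single bond.

What does the azomethine imine bring to these bonds? It offers a chain of three atoms: N8, N3 and C4. N8 carries the formal negative charge and bears a methoxycarbonyl group. N3 carries the formal positive charge, bears a methyl group and is double-bonded to C4, a methylene end.

What does the alkene bring? It is a butene, trans as drawn. C1 and C6 each bear one methyl group and one hydrogen.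

What is new in the product? It holds a five-membered ring of N8, N3, C4, C1 and C6, and it carries no formal charges. C4 is now a ring methylene, and C1 and C6 are each a stereocentre bearing its methyl group.

In this class two molecules meet at the saddle point; level, geometries and harmonic frequencies: B3LYP-D3(BJ)/def2-SVP, gas phase; both barriers count from the separated molecules.

The energy that vibrations keep at absolute zero, the zero-point energy, differs between starting point and saddle point: that difference is added to the electronic barrier.

A barrier of 4.4 kcal/mol with zero-point energy stands beside this step's electronic barrier of 2.7 kcal/mol: the correction is +1.7 kcal/mol.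

With 339 of the class's steps counted the median correction is +1.6 kcal/mol; four in five range from +1.2 kcal/mol to +1.8 kcal/mol; the step told here lies inside that range.

The class's lesson for a further step: electronic barrier plus 1.6 kcal/mol for the barrier with zero-point energy; a margin of 0.4 kcal/mol covered at least four in five counted steps.

On this step the rule predicts 4.3 kcal/mol, the calculation finds 4.4 kcal/mol, 0.1 kcal/mol away, inside the margin.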